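Two bonds have to be made and two broken in `COC(=O)[c:4]1nc[cH:6][n:5][n:7]1.c1csc([C:3]#[CH:8])c1>>COC(=O)[c:4]1nc[cH:6][c:3](-c2cccs2)[cH:8]1.[N:5]#[N:7]`: C4-C8 and C6-C3 form, C4-N7 and N5-C6 break. In the drawing, the six-membered ring of `COC(=O)[c:4]1nc[cH:6][n:5][n:7]1` carries the ester group on C4. C4 and C6 stand opposite each other across that ring, with the adjacent nitrogens N7 and N5 linking them on one side. The alkyne `[CH:8]#[C:3]c1cccs1` has a thiophene ring on C3 and a hydrogen on C8. The new bonds join C4 to C8 and C6 to C3, and the two broken bonds release N5 and N7 as `N#N`. What remains is the six-membered ring of `COC(=O)c1cc(-c2cccs2)ccn1`, with one ring nitrogen, the ester group and the thiophene ring.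

As drawn, from left to right, this step is a Diels-Alder reaction of a triazine or pyridazine with an alkyne in which dinitrogen leaves in the same kinetic step. From the saddle point the path followed at this level leads down to the aromatic ring and N2 and passes the bicyclic adduct's geometry without stopping at a minimum.

The saddle point of this step and the minima on both sides were optimised at B3LYP-D3(BJ)/def2-SVP in gas phase. The two other levels, B3LYP-D3(BJ)/6-31G(d) and PBE0-D3(BJ)/def2-SVP, are single points on those geometries. The first of these keeps the functional and exchanges the basis set; the second keeps the basis set and exchanges the functional. What does each exchange do to the barrier of this step? How high is that barrier at each level? And what becomes of the reaction energy?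

In what follows, energies are given in electronic energy at B3LYP-D3(BJ)/def2-SVP in the gas phase, unless something else is named, and a barrier is counted from the separated molecules. Take the basis set first: going from B3LYP-D3(BJ)/def2-SVP to B3LYP-D3(BJ)/6-31G(d)//B3LYP-D3(BJ)/def2-SVP, in electronic energy in the gas phase, lowers the barrier, counted from the separated molecules, by 1.3 kcal/mol. Then the functional: going from B3LYP-D3(BJ)/def2-SVP to PBE0-D3(BJ)/def2-SVP//B3LYP-D3(BJ)/def2-SVP, in electronic energy in the gas phase, lowers the barrier, counted from the separated molecules, by 3.0 kcal/mol.

Those are differences, and the barriers themselves come next, starting from the level of the geometries: with the saddle point and the minima on both sides kept as optimised at B3LYP-D3(BJ)/def2-SVP, the barrier in electronic energy above the separated molecules in the gas phase comes to 17.5 kcal/mol at B3LYP-D3(BJ)/def2-SVP, 16.2 kcal/mol at B3LYP-D3(BJ)/6-31G(d) and 14.5 kcal/mol at PBE0-D3(BJ)/def2-SVP.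

The whole reaction, from the two separate reactants to the ring product and dinitrogen, remains to be stated. The step carries a -104.8 kcal/mol reaction energy in electronic energy between the separate, relaxed molecules of the two sides at B3LYP-D3(BJ)/def2-SVP in the gas phase. Beside it stands a -104.8 kcal/mol reaction energy in electronic energy between the separate, relaxed molecules of the two sides at B3LYP-D3(BJ)/6-31G(d)//B3LYP-D3(BJ)/def2-SVP in the gas phase. Then comes a -106.6 kcal/mol reaction energy in electronic energy between the separate, relaxed molecules of the two sides at PBE0-D3(BJ)/def2-SVP//B3LYP-D3(BJ)/def2-SVP in the gas phase.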